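`COC(=O)O[C:9]1=[C:7](OC)[C@@H:6]2CC[C@H:8]1[C:3]2=[O:4]`

The bridge of this bicyclic ketone is one carbonyl carbon, C3, bonded to the two bridgehead carbons C6 and C8. C6 stands next to C7, which carries a methoxy group. C8 stands next to C9, which carries a methyl carbonate group through its oxygen. C7 and C9 share the double bond of the ring, and two methylene groups link C6 and C8 on the other side. The reaction as drawn is `COC(=O)O[C:9]1=[C:7](OC)[C@@H:6]2CC[C@H:8]1[C:3]2=[O:4]>>COC(=O)O[C:9]1=[CH:8]CC[CH:6]=[C:7]1OC.[C-:3]#[O+:4]`.

Read from the two sides, C6-C3 and C8-C3 break, and C3 and O4 leave as carbon monoxide. C6-C7 and C9-C8 each rise to a double bond, C3-O4 rises to a triple bond, and C7-C9 drops to a single bond. What remains is a six-membered ring. The step drawn here, read from left to right, is a cheletropic loss of carbon monoxide from a cyclic ketone to a diene.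

The saddle point and the minima on both sides were optimised at B3LYP-D3(BJ)/def2-SVP in the gas phase, and every other level is a single point on those geometries. How high is the barrier to this loss of carbon monoxide? How far does that number differ from one level to the next, and what does the dispersion term contribute? Energies are given in electronic energy at B3LYP-D3(BJ)/def2-SVP in the gas phase and a barrier is counted from the reactant at its lowest located minimum, unless something else is named.

The first shift to take up is that of the dispersion term. At B3LYP-D3(BJ)/def2-SVP, in electronic energy, the D3(BJ) dispersion term moves the barrier, counted from the reactant at its lowest located minimum, by 0.1 kcal/mol: the two values count as about the same. The next shift belongs to the remaining level. With B3LYP-D3(BJ)/def2-SVP as the reference, M06-2X/6-311+G(d,p)//B3LYP-D3(BJ)/def2-SVP moves the barrier, counted from the reactant at its lowest located minimum, by no more than 0.2 kcal/mol, in electronic energy in the gas phase: the two values count as about the same. The barriers themselves come now, with the geometry's own level at the head. On the geometries optimised at B3LYP-D3(BJ)/def2-SVP, the saddle point's and those of the minima on both sides, the barrier in electronic energy above the reactant at its lowest located minimum in the gas phase comes to 36.8 kcal/mol at B3LYP-D3(BJ)/def2-SVP, 36.7 kcal/mol at B3LYP/def2-SVP and 37.0 kcal/mol at M06-2X/6-311+G(d,p).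

One question remains open: what separates the ketone from the two products, each relaxed on its own? For that difference, the calculation assigns the step an 8.6 kcal/mol reaction energy in electronic energy between the separate, relaxed molecules of the two sides at B3LYP-D3(BJ)/def2-SVP in the gas phase. In the same order of levels, the next value is a 4.5 kcal/mol reaction energy in electronic energy between the separate, relaxed molecules of the two sides at B3LYP/def2-SVP//B3LYP-D3(BJ)/def2-SVP in the gas phase. The last value is a 3.3 kcal/mol reaction energy in electronic energy between the separate, relaxed molecules of the two sides at M06-2X/6-311+G(d,p)//B3LYP-D3(BJ)/def2-SVP in the gas phase.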